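`O=[C:6]1[CH2:3][C@@H:5](c2cccc(F)c2)[CH2:9]1`

Start with the groups on the drawing. C6 is a ketone carbonyl carbon, C3 and C9 are the methylene carbons joined to it, and C5, bonded to both of those methylene carbons, carries one hydrogen and a fluorophenyl group with its fluorine meta to C5. The reaction as drawn is `O=[C:6]1[CH2:3][C@@H:5](c2cccc(F)c2)[CH2:9]1>>O=[C:6]=[CH2:3].Fc1cccc([CH:5]=[CH2:9])c1`. The step drawn here, read from left to right, is a [2+2] cycloreversion of a cyclobutanone to a ketene and an alkene.

The left side is a single molecule, `O=[C:6]1[CH2:3][CH:5](c2cccc(F)c2)[CH2:9]1`, with a ring of four carbons. The right side has two molecules. One is the ketene `[CH2:3]=[C:6]=O`, where the oxygen is on C6 and C3 is the methylene end. The other is the alkene `[CH2:9]=[CH:5]c1cccc(F)c1`, a styrene with C5 as the carbon on the fluorophenyl ring and C9 as its methylene end. Two ring bonds break, C3-C5 and C9-C6, and they lie on opposite edges of the ring. The product side has no connection between atoms that was absent from the ring; what is new there is two double bonds between carbons already joined. C3-C6 rises to a double bond, which leaves C6 with two double bonds, one to C3 and one to oxygen. C5-C9 rises to a double bond directly attached to the fluorophenyl ring.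

The comparison is of electronic energies in the gas phase; only the level of the energy changes: the geometries are those of B3LYP-D3(BJ)/def2-SVP; reaction energies are differences between the separate, relaxed molecules of the two sides. For this step the calculation gives a reaction energy of 21.9 kcal/mol at M06-2X/def2-TZVP and of 24.6 kcal/mol at ωB97M-V/def2-TZVP, a shift of +2.7 kcal/mol. In this class, with 53 steps counted, the shift has a median of +2.3 kcal/mol, eight of ten from +2.0 kcal/mol to +2.7 kcal/mol; among those counted, this step lies at the upper end of that span. Given a further step of the class, the reaction energy at ωB97M-V/def2-TZVP is estimated as the one at M06-2X/def2-TZVP plus 2.3 kcal/mol, with a margin of 0.4 kcal/mol (how far the span above reaches from its median); such a margin covers the move from one level to the other and says nothing of the error left at the second. Worked on this step, 21.9 kcal/mol plus 2.3 kcal/mol makes 24.2 kcal/mol; the value computed at ωB97M-V/def2-TZVP is 24.6 kcal/mol, 0.4 kcal/mol away, inside the margin.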